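`c1ccc([N+:4](=[CH2:6])[O-:9])cc1.C/[CH:2]=[CH:3]/C(F)(F)F`

Exam question: follow the step below from the reactant end to the product end and give the place of the transition state, the barrier and the reaction energy.

The ring of atoms in which the bonds change has five members: C6, N4 and O9 from one partner, C2 and C3 from the other. The step as drawn is `c1ccc([N+:4](=[CH2:6])[O-:9])cc1.C/[CH:2]=[CH:3]/C(F)(F)F>>C[C@H:2]1[CH2:6][N:4](c2ccccc2)[O:9][C@@H:3]1C(F)(F)F`. The step drawn here, read from left to right, is a 1,3-dipolar cycloaddition of a nitrone to an alkene.

In `c1ccc([N+:4](=[CH2:6])[O-:9])cc1` the methylene carbon C6 is double-bonded to N4, which also carries O9 and the phenyl ring; N4 bears a formal positive charge and O9 a formal negative one. In `C/[CH:2]=[CH:3]/C(F)(F)F` a double bond joins C2, which carries the methyl group, to C3, which carries the trifluoromethyl group, and the two groups are drawn trans. Two bonds form: C6-C2 and O9-C3. C6-N4 drops to a single bond, and C2-C3 drops to a single bond. The ring of `C[C@H:2]1[CH2:6][N:4](c2ccccc2)[O:9][C@@H:3]1C(F)(F)F` runs C2, C6, N4, O9, C3 and back to C2, with the methyl group on C2, the trifluoromethyl group on C3 and the phenyl ring on N4; no atom of it carries a formal charge. The transition state on this path is the exo one, the reference group being the methyl group on C2.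

Unless the sentence names something else, read every energy as electronic energy at B3LYP-D3(BJ)/def2-SVP in the gas phase and every barrier as measured from the complex of the two partners. By bond order is meant the Wiberg bond order in the IAO basis, by charge the IAO charge.

Where does the transition state lie? The transition state comes at 45% of the stretch of the path in which the bonds change. The atoms to look at there are C6 with C2 and O9 with C3: at 45% of the stretch of the path in which the bonds change, the electronic energy at B3LYP-D3(BJ)/def2-SVP in the gas phase is 10.0 kcal/mol above the complex of the two partners, with C6-C2 at 2.14 Å (bond order 0.40), O9-C3 at 2.19 Å (0.29).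

How high is the barrier? The calculation gives a 10.0 kcal/mol barrier at B3LYP-D3(BJ)/def2-SVP in the gas phase, in electronic energy, above the complex of the two partners. Right beside it stands a 14.4 kcal/mol barrier at ωB97M-V/def2-TZVP//B3LYP-D3(BJ)/def2-SVP in the gas phase, in electronic energy, above the complex of the two partners.

How far have C6-C2 and O9-C3 changed at the transition state? At the transition state the two forming bonds stand, on average, at 35% of their change in bond order; under 40% counts as early and over 60% as late, so it is early; the per cent of the stretch measures something else, the place on the way. The path has a single stage.

On the product side of the barrier, the atoms to look at are again C6 with C2 and O9 with C3: at 76% of the stretch of the path in which the bonds change, the electronic energy at B3LYP-D3(BJ)/def2-SVP in the gas phase is 2.6 kcal/mol below the complex of the two partners, with C6-C2 at 1.72 Å (bond order 0.84), O9-C3 at 1.90 Å (0.64). From the point at 76% of that stretch the energy has 27.2 kcal/mol yet to fall to the minimum at the product end of the path. The step comes out with a reaction energy of -29.8 kcal/mol at B3LYP-D3(BJ)/def2-SVP in the gas phase, in electronic energy, between the minima at the two ends of the path.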